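`CC(=O)OCC[C:1]([CH2:7]COC(C)=O)=[O+:4][O-:8]`

On C1, the carbonyl carbon of the carbonyl oxide in `CC(=O)OCC[C:1]([CH2:7]COC(C)=O)=[O+:4][O-:8]>>CC(=O)OCC/[C:1](=[CH:7]/COC(C)=O)[O:4][OH:8]`, sit two chains of one kind, each two carbons long and each ending in the alkoxy oxygen of an acetate ester. As drawn, from left to right, this step is a 1,4-shift of a hydrogen from the syn alkyl group of a carbonyl oxide to its end oxygen.

One of these chains is joined to C1 through C7. That carbon is a methylene carbon: it bears H7, a second hydrogen, and a further methylene group that carries the acetate oxygen. The other chain is joined to C1 through a methylene carbon of its own. At the far side of C1 lies the carbonyl oxide unit: C1 is drawn double-bonded to O4, O4 carries the formal positive charge, and O8, singly bonded to O4, carries the formal negative charge. Counted along the bonds, C7, C1, O4 and O8 make an open chain of four heavy atoms, with H7 on one end and the negatively charged oxygen at the other.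

Two bonds to H7 are at stake in the drawing: H7-C7 breaks and H7-O8 forms. Between the heavy atoms, C7-C1 rises to a double bond and C1-O4 drops to a single bond. The product is a vinyl hydroperoxide with neutral oxygens: C1 now bears the new hydroperoxide group through O4, O8 bears the former H7, and C7 keeps one hydrogen as an alkene carbon.

One level throughout, B3LYP-D3(BJ)/def2-SVP, geometries and harmonic frequencies included; 298.15 K, an ideal gas at 1 atm; in this class one molecule passes through the saddle point; each barrier is taken from the reactant at its lowest located minimum. Three terms lead from the electronic barrier to the free energy of activation: zero-point energy, thermal enthalpy, and minus the temperature times the entropy, each as a change. On this step a correction of -2.5 kcal/mol links the electronic barrier, 17.3 kcal/mol, to the barrier in free energy, 14.8 kcal/mol. 63 steps counted for the class: a median correction of -2.4 kcal/mol, four in five between -3.4 kcal/mol and -2.0 kcal/mol; this step's correction lies inside that range. An estimate for a further step of the class: its electronic barrier with 2.4 kcal/mol taken off, give or take 1.0 kcal/mol; at least four counted steps in five bear that out. Applied here the rule yields 14.9 kcal/mol, the calculation 14.8 kcal/mol; that leaves 0.1 kcal/mol, which is inside the margin.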